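`CO[C:7](=[CH2:5])[O:9][CH2:8][C:3]#[C:6]c1ccc(Br)cc1`

Can you take me through what happens to the bonds when this molecule rearranges?

Begin with the ring of six atoms in which the bonds change, C5, C7, O9, C8, C3 and C6, and read them off the reaction as drawn: `CO[C:7](=[CH2:5])[O:9][CH2:8][C:3]#[C:6]c1ccc(Br)cc1>>CO[C:7]([CH2:5][C:6](c1ccc(Br)cc1)=[C:3]=[CH2:8])=[O:9]`. As drawn, from left to right, this step is a propargyl Claisen-type [3,3]-sigmatropic rearrangement to an allene.

Take the left side atom by atom. C7 carries the methoxy group, a double bond to C5 and a single bond to O9. O9 is joined to C8, a methylene carbon. C8 is joined to C3, C3 stands in a triple bond to C6, and C6 bears the bromophenyl ring. The chain therefore runs from C5 through C7, O9, C8 and C3 to C6.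

Now compare the right side. C5 and C6 are bonded there: C5-C6 forms. O9 and C8 are apart there: O9-C8 breaks. That makes one bond formed and one bond lost.

The other bonds of the ring change their drawn order as well. C7-O9 rises to a double bond, so C7 becomes the carbon of an ester group, with the methoxy group still on it. C5-C7 drops to a single bond, and C5 becomes a methylene carbon between C7 and C6. C8-C3 rises to a double bond. The triple bond C3-C6 becomes a double bond, so C3 stands between two double bonds in the allene, with C8 as its methylene end and C6 carrying the bromophenyl ring.

Now we need a scale for the walk along the path. What follows is electronic energy at B3LYP-D3(BJ)/def2-SVP in the gas phase, with each barrier counted from the minimum at the reactant end of the path, wherever nothing else is named. The charges are IAO charges and the bond orders are of Wiberg's kind, in the IAO basis.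

Keep your eye on C5-C6 and O9-C8 along the way. At 4% of the stretch of the path in which the bonds change, the electronic energy at B3LYP-D3(BJ)/def2-SVP in the gas phase is 11.4 kcal/mol above the minimum at the reactant end of the path, with C5-C6 at 2.65 Å (bond order 0.05), O9-C8 at 1.49 Å (0.85).

Where does the transition state lie on this path? The transition state is reached at 35% of the stretch of the path in which the bonds change.

How high does it stand? For this saddle point the calculation finds a barrier that comes to 18.7 kcal/mol above the minimum at the reactant end of the path, in electronic energy at B3LYP-D3(BJ)/def2-SVP in the gas phase. Beside it stands a barrier that comes to 23.4 kcal/mol above the minimum at the reactant end of the path, in electronic energy at ωB97M-V/def2-TZVP//B3LYP-D3(BJ)/def2-SVP in the gas phase.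

How early or late is this transition state? At the transition state the two forming and breaking bonds stand, on average, at 35% of their change in bond order; under 40% counts as early and over 60% as late, so it is early; the per cent of the stretch measures something else, the place on the way. The path runs in one stage.

Look again at C5-C6 and O9-C8 on the other side of the transition state: at 98% of the stretch of the path in which the bonds change, the electronic energy at B3LYP-D3(BJ)/def2-SVP in the gas phase is 19.1 kcal/mol below the minimum at the reactant end of the path, with C5-C6 at 1.61 Å (bond order 0.91), O9-C8 at 2.38 Å (0.04).

The path goes on beyond the point at 98% of that stretch: the energy there is still 22.5 kcal/mol above the minimum at the product end of the path. The step as a whole has a -41.6 kcal/mol reaction energy between the minima at the two ends of the path, in electronic energy at B3LYP-D3(BJ)/def2-SVP in the gas phase.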